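`C[C:4](C)([C:6](=[O:8])[O-:1])[C:7](c1ccc([N+](=O)[O-])cc1)=[O:3]`

A: Start with the drawing. C4 is a carbon with four carbon neighbours: two methyl groups, the carboxylate carbon C6 and the ketone carbon C7. C6 carries O8 and O1, and the negative charge is drawn on O1. C7 carries O3 as a carbonyl oxygen and a benzene ring with a nitro group para to C7.

B: So C4 stands between two carbonyl carbons. What is the step as drawn?

A: It is `C[C:4](C)([C:6](=[O:8])[O-:1])[C:7](c1ccc([N+](=O)[O-])cc1)=[O:3]>>C[C:4](C)=[C:7](c1ccc([N+](=O)[O-])cc1)[O-:3].[C:6](=[O:8])=[O:1]`. The step drawn here, read from left to right, is a loss of carbon dioxide from a beta-keto carboxylate.

B: Read the bonds off that for me. Which one goes, and what replaces it?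

A: C6-C4 breaks. C6 leaves with O1 and O8 as `[O:8]=[C:6]=[O:1]`. O1-C6 rises to a double bond. On the other fragment, `C[C:4](C)=[C:7]([O-:3])c1ccc([N+](=O)[O-])cc1`, C4-C7 rises to a double bond and C7-O3 drops to a single bond, with the negative charge drawn on O3. The methyl groups stay on C4, and the ring stays on C7.

B: And C6-O8?

A: C6-O8 is drawn double on both sides.

B: Then the open matters are how C6-C4 goes along the path and what the step costs. What are the conventions for the numbers?

A: Unless the sentence names something else, read every energy as electronic energy at B3LYP-D3(BJ)/ma-def2-SVP (with p functions on hydrogen) in a conductor-like polarizable continuum model of water and every barrier as measured from the minimum at the reactant end of the path; the geometries were optimised in that medium too. By bond order is meant the Wiberg bond order in the IAO basis.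

B: How long is C6-C4 near the start of the stretch in which the bonds change, and what is its bond order there?

A: 1% of the way along the stretch of the path in which the bonds change, the electronic energy at B3LYP-D3(BJ)/ma-def2-SVP (with p functions on hydrogen) in a conductor-like polarizable continuum model of water lies 3.1 kcal/mol above the minimum at the reactant end of the path; C6-C4 measures 1.61 Å (bond order 0.83).

B: At what point of the stretch has C6-C4 gone through half of its change?

A: C6-C4 reaches half of its change at 58% of the stretch of the path in which the bonds change.

B: Where does the transition state lie?

A: 86% of that stretch lies before the transition state. Look at C6-C4 there. 86% of the way along the stretch of the path in which the bonds change, the electronic energy at B3LYP-D3(BJ)/ma-def2-SVP (with p functions on hydrogen) in a conductor-like polarizable continuum model of water lies 20.5 kcal/mol above the minimum at the reactant end of the path; C6-C4 measures 2.53 Å (bond order 0.14). The step carries a reaction energy of 18.9 kcal/mol at B3LYP-D3(BJ)/ma-def2-SVP (with p functions on hydrogen) in a conductor-like polarizable continuum model of water, in electronic energy, between the minima at the two ends of the path.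

B: How high is the barrier?

A: The climb comes out as a 20.5 kcal/mol barrier at B3LYP-D3(BJ)/ma-def2-SVP (with p functions on hydrogen) in a conductor-like polarizable continuum model of water, in electronic energy, above the minimum at the reactant end of the path. Beside it stands a 23.9 kcal/mol barrier at ωB97M-V/def2-TZVP//B3LYP-D3(BJ)/ma-def2-SVP (with p functions on hydrogen) in a conductor-like polarizable continuum model of water, in electronic energy, above the minimum at the reactant end of the path. The path runs in one stage.

B: How far has the breaking bond changed at the transition state?

A: At the transition state the breaking bond stands at 86% of its change in bond order; under 40% counts as early and over 60% as late, so it is late; the per cent of the stretch measures something else, the place on the way.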